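Which bonds have to be made in `O=[C:9]=[C:7](F)F.Cl[C:1]#[CH:4]>>O=[C:9]1[C:7](F)(F)[CH:4]=[C:1]1Cl`? Two: C7-C4 and C9-C1. As drawn, from left to right, this step is a [2+2] cycloaddition of a ketene with an alkyne to a cyclobutenone. On the left you have difluoroketene, where C9 is bonded doubly to oxygen and doubly to C7, and C7 carries two fluorines. Its partner is chloroethyne: C1 carries the chlorine, C4 carries the hydrogen, and a triple bond joins them. What becomes of the bonds already there? C7-C9 drops to a single bond, and C1-C4, triple as drawn, stands as a double bond in the product. What do you read off the product? C9, C7, C4 and C1 make a four-membered ring, with C1 and its chlorine bonded to the carbonyl carbon C9, and C7 and its two fluorines bonded to C4. Every structure stays as optimised in the gas phase; a solvent model changes the energy alone; the level is B3LYP-D3(BJ)/def2-SVP throughout, and the kind of energy is electronic; barriers are heights above the separated molecules. For this step a barrier of 7.9 kcal/mol in the gas phase stands beside one of 6.6 kcal/mol in a conductor-like polarizable continuum model of acetonitrile, and the shift is -1.3 kcal/mol. Looking at all 80 counted steps of this class, the shifts centre on a median of -1.7 kcal/mol, with eight of ten inside -3.2 kcal/mol to -0.4 kcal/mol; this step is one of the counted; it lies within that span. As for a further step of this class, to get the barrier in the conductor-like model of acetonitrile, take 1.7 kcal/mol off the one in the gas phase, plus or minus 1.5 kcal/mol, the farthest that the span runs from its median; no error of a continuum model is in that margin, only the spread of the shift; more than half of the median shift is margin here (1.5 kcal/mol of 1.7 kcal/mol): the direction carries to a further step, the size much less so. Worked through for this step, 7.9 kcal/mol less 1.7 kcal/mol equals 6.2 kcal/mol; the calculation in the conductor-like model of acetonitrile gives 6.6 kcal/mol, a distance of 0.4 kcal/mol, inside the margin; without the 1.7 kcal/mol of the rule the gap is 1.3 kcal/mol.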